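`CO[C:4]([CH:2]=[CH2:5])=[CH2:3].O=C1CC[CH:9]=[C:8]1Br`

Exam question: how high is the barrier of the step below, and what reaction energy goes with it, at each level of theory applied to its saddle point?

A methoxy group sits on C4 of the open-chain partner, right next to the methylene end C3; the other methylene end, C5, is attached to C2. In the ring partner, bromine sits on C8, a carbonyl group stands next to C8, and C9 carries one hydrogen. C8 and C9 belong to a five-membered ring. The step as drawn is `CO[C:4]([CH:2]=[CH2:5])=[CH2:3].O=C1CC[CH:9]=[C:8]1Br>>CO[C:4]1=[CH:2][CH2:5][C@:8]2(Br)C(=O)CC[C@@H:9]2[CH2:3]1`. As drawn, from left to right, this step is a Diels-Alder reaction.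

Two bonds form, C5-C8 and C3-C9. C2-C4 rises to a double bond. C5-C2 drops to a single bond, C4-C3 drops to a single bond, and C8-C9 drops to a single bond. At the saddle point the reacting atoms form a ring of six atoms, and the shape is exo.

The saddle point and the minima on both sides were optimised at B3LYP-D3(BJ)/def2-SVP; every other level here is a single point on those structures. How high is the barrier at the geometry's own level, and how far does each other level shift it? Unless something else is named, barriers are counted from the separated molecules and given in electronic energy, in the gas phase, at B3LYP-D3(BJ)/def2-SVP. For this saddle point the calculation finds a 13.7 kcal/mol barrier at B3LYP-D3(BJ)/def2-SVP in the gas phase, in electronic energy, above the separated molecules. Beside it stands a reaction energy of -44.4 kcal/mol at B3LYP-D3(BJ)/def2-SVP in the gas phase, in electronic energy, between the separate, relaxed molecules of the two sides.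

What belongs to B3LYP-D3(BJ)/6-31G(d)? On those geometries the step has a 13.3 kcal/mol barrier at B3LYP-D3(BJ)/6-31G(d)//B3LYP-D3(BJ)/def2-SVP in the gas phase, in electronic energy, above the separated molecules. The two sides of the step are separated by a reaction energy of -43.7 kcal/mol at B3LYP-D3(BJ)/6-31G(d)//B3LYP-D3(BJ)/def2-SVP in the gas phase, in electronic energy, between the separate, relaxed molecules of the two sides. Going from B3LYP-D3(BJ)/def2-SVP to B3LYP-D3(BJ)/6-31G(d)//B3LYP-D3(BJ)/def2-SVP, in electronic energy in the gas phase, moves the barrier, counted from the separated molecules, by 0.4 kcal/mol: the two values count as about the same.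

Now the next basis set, B3LYP-D3(BJ)/def2-TZVP. Here the step has a 17.4 kcal/mol barrier at B3LYP-D3(BJ)/def2-TZVP//B3LYP-D3(BJ)/def2-SVP in the gas phase, in electronic energy, above the separated molecules. With it comes a reaction energy of -36.1 kcal/mol at B3LYP-D3(BJ)/def2-TZVP//B3LYP-D3(BJ)/def2-SVP in the gas phase, in electronic energy, between the separate, relaxed molecules of the two sides. Going from B3LYP-D3(BJ)/def2-SVP to B3LYP-D3(BJ)/def2-TZVP//B3LYP-D3(BJ)/def2-SVP, in electronic energy in the gas phase, raises the barrier, counted from the separated molecules, by 3.7 kcal/mol.

What do the remaining two levels give? First comes ωB97X-D/def2-SVP. On the same geometries the step shows an 18.2 kcal/mol barrier at ωB97X-D/def2-SVP//B3LYP-D3(BJ)/def2-SVP in the gas phase, in electronic energy, above the separated molecules. The step carries a reaction energy of -50.7 kcal/mol at ωB97X-D/def2-SVP//B3LYP-D3(BJ)/def2-SVP in the gas phase, in electronic energy, between the separate, relaxed molecules of the two sides. Going from B3LYP-D3(BJ)/def2-SVP to ωB97X-D/def2-SVP//B3LYP-D3(BJ)/def2-SVP, in electronic energy in the gas phase, raises the barrier, counted from the separated molecules, by 4.5 kcal/mol.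

The list closes with ωB97M-V/def2-TZVP. The saddle point stands at a 21.5 kcal/mol barrier at ωB97M-V/def2-TZVP//B3LYP-D3(BJ)/def2-SVP in the gas phase, in electronic energy, above the separated molecules. Next to it comes a reaction energy of -44.8 kcal/mol at ωB97M-V/def2-TZVP//B3LYP-D3(BJ)/def2-SVP in the gas phase, in electronic energy, between the separate, relaxed molecules of the two sides. Going from B3LYP-D3(BJ)/def2-SVP to ωB97M-V/def2-TZVP//B3LYP-D3(BJ)/def2-SVP, in electronic energy in the gas phase, raises the barrier, counted from the separated molecules, by 7.8 kcal/mol.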